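In `COC(=O)[C:1](C(=O)OC)=[N+:7]=[N-:8]` the diazo carbon C1 carries two methyl ester groups and is bonded to N7, which is in turn bonded to the terminal N8. In `c1cc([C:3]#[CH:6])co1` the alkyne carbon C3 carries a furan ring, and the terminal alkyne carbon C6 carries a hydrogen. The drawn product is `COC(=O)[C:1]1(C(=O)OC)[N:7]=[N:8][CH:6]=[C:3]1c1ccoc1`. As drawn, from left to right, this step is a 1,3-dipolar cycloaddition of a diazo compound to an alkyne. Two bonds form, C1-C3 and N8-C6. In the product, C1, N7, N8, C6 and C3 make up a five-membered ring; C1 keeps both ester groups, C3 keeps the furan ring and C6 keeps its hydrogen. C1-N7 drops to a single bond, and C3-C6, triple in the alkyne, is double in the product.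

The saddle point, where the reacting atoms form a ring of five atoms, and the minima on both sides were optimised at B3LYP-D3(BJ)/def2-SVP. Every other level used here is a single point on those geometries. How high is the barrier to closing C1-C3 and N8-C6 at the geometry's own level? How far does that number differ at the other levels? And what does each level give for the step as a whole? Unless something else is named, an energy here is an electronic energy at B3LYP-D3(BJ)/def2-SVP in the gas phase and a barrier is counted from the separated molecules.

The shifts come first, each counted from the geometry's own level. For the first of the single-point levels, from B3LYP-D3(BJ)/def2-SVP to B3LYP/6-31G(d)//B3LYP-D3(BJ)/def2-SVP the barrier, counted from the separated molecules, rises by 9.4 kcal/mol; both barriers are in electronic energy in the gas phase. The geometry's own level carries a dispersion term as a separate part of its energy, and for this saddle point, at B3LYP-D3(BJ)/def2-SVP, in electronic energy, the D3(BJ) dispersion term lowers the barrier, counted from the separated molecules, by 11.4 kcal/mol. With another functional and another basis set, from B3LYP-D3(BJ)/def2-SVP to M06-2X/def2-TZVP//B3LYP-D3(BJ)/def2-SVP the barrier, counted from the separated molecules, rises by 8.7 kcal/mol; both barriers are in electronic energy in the gas phase. With a further functional and basis set, from B3LYP-D3(BJ)/def2-SVP to ωB97X-D/6-311+G(d,p)//B3LYP-D3(BJ)/def2-SVP the barrier, counted from the separated molecules, rises by 6.4 kcal/mol; both barriers are in electronic energy in the gas phase.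

What, then, are the barriers themselves? Level after level on the same structures (the saddle point and the minima on both sides, from B3LYP-D3(BJ)/def2-SVP), the barrier in electronic energy above the separated molecules in the gas phase reads 15.9 kcal/mol at B3LYP-D3(BJ)/def2-SVP, 25.3 kcal/mol at B3LYP/6-31G(d), 27.3 kcal/mol at B3LYP/def2-SVP, 24.6 kcal/mol at M06-2X/def2-TZVP and 22.3 kcal/mol at ωB97X-D/6-311+G(d,p).

Now the reaction energies, in the same order of levels, which compare `COC(=O)C(=[N+]=[N-])C(=O)OC` and `C#Cc1ccoc1` with `COC(=O)C1(C(=O)OC)N=NC=C1c1ccoc1`. The step starts from a reaction energy of -43.7 kcal/mol in electronic energy between the separate, relaxed molecules of the two sides at B3LYP-D3(BJ)/def2-SVP in the gas phase. The first single-point level brings a reaction energy of -37.7 kcal/mol in electronic energy between the separate, relaxed molecules of the two sides at B3LYP/6-31G(d)//B3LYP-D3(BJ)/def2-SVP in the gas phase. Next stands a reaction energy of -33.9 kcal/mol in electronic energy between the separate, relaxed molecules of the two sides at B3LYP/def2-SVP//B3LYP-D3(BJ)/def2-SVP in the gas phase. Another functional and basis set bring a reaction energy of -39.0 kcal/mol in electronic energy between the separate, relaxed molecules of the two sides at M06-2X/def2-TZVP//B3LYP-D3(BJ)/def2-SVP in the gas phase. The last entry for the step is a reaction energy of -44.9 kcal/mol in electronic energy between the separate, relaxed molecules of the two sides at ωB97X-D/6-311+G(d,p)//B3LYP-D3(BJ)/def2-SVP in the gas phase.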